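`O[C:9](O)=[CH2:5].C[C:2](N)=[O:11]>>C[C@:2]1(N)[O:11][CH2:5][C:9]1(O)O` is the first reaction, and `C/[CH:3]=[C:1](/C)[CH:4]=[C:10]=N.[H][H]>>[H]/N=[C:10]1/[CH2:4][C:1]1(C)[CH2:3]C` is the second reaction. Does the barrier of the alkene with two hydroxyl groups adding across the amide carbonyl stay on the same side of the barrier of hydrogen adding into the chain of double bonds that ends at nitrogen, all the way from electronic energy to free energy, or do the two change places?

When a colleague hands me a scheme, I mark what moves and leave the rest alone, so start with the first reaction. The alkene is `O[C:9](O)=[CH2:5]`. One end of its double bond is a plain methylene, C5. The other end, C9, carries two hydroxyl groups. The amide is `C[C:2](N)=[O:11]`. Its carbonyl carbon C2 carries a methyl group and an amino group, and O11 is the carbonyl oxygen. Now look across the arrow at `C[C@:2]1(N)[O:11][CH2:5][C:9]1(O)O`. C2-C9 forms, and O11-C5 forms. C9-C5 drops to a single bond, and C2-O11 drops to a single bond. Walk round the product ring: C2 to O11, O11 to C5, C5 to C9, C9 back to C2. That makes a ring of four atoms, three carbons and one oxygen. The two hydroxyl groups stay on C9, and the methyl and amino groups stay on C2. The alkene and the carbonyl are both gone. C2 now holds four different groups, and the drawing gives it a defined configuration. The amino nitrogen and the ring oxygen share that one carbon, and O11 has become an ether link between C2 and C5.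

Turn to the second reaction. The chain is `C/[CH:3]=[C:1](/C)[CH:4]=[C:10]=N`. Read it from the far end: C3 bears a methyl group and a double bond to C1; C1 bears a methyl group of its own and a single bond to C4; C4 has a double bond to C10; C10 has a double bond to nitrogen, which closes the chain. So C10 stands in the middle of two double bonds in a row. Hydrogen is `[H][H]`, with its atoms named Ha and Hb. Ha-Hb breaks. C4-Ha forms and C3-Hb forms, so the two hydrogen atoms land on separate carbons of the chain. C1-C10 forms, a new bond between two carbons that started with C4 between them. C1-C3 drops to a single bond, and C4-C10 drops to a single bond. The product is `[H]/N=[C:10]1/[CH2:4][C:1]1(C)[CH2:3]C`. C1, C4 and C10 now make a ring of three carbons, and C4 is a ring methylene. C10 keeps its double bond to nitrogen, which stands outside the ring. C3 is now part of an ethyl group on C1, beside the methyl group that C1 had from the start.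

Put the two drawings next to each other. Each ends in a small ring that was absent at the start. In each, two double bonds become single bonds, and neither drawing sheds a by-product. The rings themselves differ: one holds an oxygen, the other is all carbon. Nitrogen differs too: an amino group on a ring carbon in one product, a double bond to a ring carbon in the other. Hydroxyl groups appear in one drawing alone. Side by side, one or more of the bonds that form or break in the second reaction end at a hydrogen atom, in the first reaction none does; both start from two molecules and end as one; the two are paired because their electronic barriers lie within 5.0 kcal/mol, their heavy atoms within three, they share no molecule and are not of one class.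

All barriers here stand at ωB97M-V/def2-TZVP on geometries from B3LYP-D3(BJ)/def2-SVP in the gas phase; each barrier is counted from the separated molecules. Temperature 298.15 K; zero-point and thermal terms from a frequency calculation at B3LYP-D3(BJ)/def2-SVP.

For the first reaction, in kcal/mol: 71.4 in electronic energy, 72.2 with zero-point energy, 71.0 as an enthalpy, 86.3 as a free energy (harmonic, 1 atm), 84.0 as a free energy (low modes after Grimme, 1 M).

The barrier of the second reaction, kind by kind, in kcal/mol: 75.2 (electronic energy), 77.0 (with zero-point energy), 74.9 (enthalpy), 84.4 (free energy, harmonic, 1 atm), 82.4 (free energy, low modes after Grimme, 1 M).

At 298.15 K a move of the standard state from 1 atm to 1 M takes 1.9 kcal/mol (RT ln 24.46) off both free-energy barriers: two molecules become one saddle point in each reaction. The low modes' treatment after Grimme moves the first reaction's barrier by about -0.5 and the second's by about -0.1 kcal/mol in the last step, apart from the standard state.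

The second reaction's barrier is the higher by 3.8 kcal/mol in electronic energy and the lower by 1.6 kcal/mol in free energy (low modes after Grimme, 1 M): the two have changed places. Zero-point energy changes the first reaction's barrier less the second's by -1.0, the step to enthalpy by +0.9, the step to free energy by +5.8 and the last step by -0.3 kcal/mol; a plus raises the first reaction's barrier against the second's. The largest of the four parts is that of the step to free energy; in 42 of every 100 pairs of this kind (a hydrogen at the changing bonds in one reaction alone; both from two molecules to one) chosen as this one is, computed alike, in which one step leads at all, the same step leads; what the step to free energy gives, zero-point energy takes back in part. From enthalpy to free energy (harmonic, 1 atm) the first reaction's barrier shifts by +15.3 and the second reaction's by +9.5 kcal/mol; 5.8 kcal/mol lies between the two steps, and the higher one is the first reaction's. Of the first reaction's step of +15.3 kcal/mol from enthalpy to free energy (harmonic, 1 atm), translation gives +10.8, rotation +5.9, the vibrations -1.4 kcal/mol. Of the second reaction's step of +9.5 kcal/mol from enthalpy to free energy (harmonic, 1 atm), translation gives +8.3, rotation +1.0, the vibrations +0.2 kcal/mol. The gap between the two steps comes from the motion of whole molecules (translation and rotation), 7.4 kcal/mol; 1.6 kcal/mol of it is taken back by the vibrations; in 82 of 100 pairs of this kind in which this step leads the larger of the two differences comes from the motion of whole molecules. In this pair the two zero-point steps stand the other way round; in 67 of 100 pairs of this kind the zero-point step is the lower where a hydrogen is among the atoms whose bonds form or break; this share is counted over all pairs of the kind, and asks only which zero-point step is the lower.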